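`COC(OC)[C:8]1=[CH:7][C@@H:9](C)[N:1]=[N:4][CH2:3]1>>COC(OC)[C:8](/[CH:7]=[CH:9]\C)=[CH2:3].[N:1]#[N:4]`

`COc1ccc([C:8]2=[CH:7][C@H:9](C)[N:1]=[N:4][CH2:3]2)cc1>>COc1ccc([C:8](/[CH:7]=[CH:9]\C)=[CH2:3])cc1.[N:1]#[N:4]`

The two reactions shown share their class: either one, taken from left to right as drawn, is a retro-Diels-Alder loss of dinitrogen from a 3,6-dihydropyridazine to a diene.

Apart from the hand drawn at C9, which does not affect the energies, the single change between the two structures is the group on C8: a dimethoxymethyl group in the dimethoxymethyl member, a 4-methoxyphenyl group in the 4-methoxyphenyl member. On the left-hand side of each reaction stands one molecule, a six-membered ring with two neighbouring nitrogen atoms. Around that ring run C3, C8, C7, C9, N1 and N4, with double bonds at C7-C8 and N4-N1. On the right-hand side stand two molecules: dinitrogen, made of N1 and N4, and an open-chain diene that holds C3, C8, C7 and C9. The account of the bonds is the same for both members. C9-N1 and C3-N4 are gone. C9-C7 rises to a double bond, C8-C3 rises to a double bond, and C7-C8 drops to a single bond. N4-N1 rises to a triple bond. The group inside which the members differ stands on C8 on both sides, and no bond within it changes. C8 is itself an atom whose bonds change. Its neighbour C3 is the carbon end of the broken C3-N4, and C9-N1 starts at C9, beyond C7. In each diene, C8 is an inner carbon, joined to the methylene end C3 and to C7.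

Lower means more negative or less positive, and a lower member is named only where the two differ by more than 1.0 kcal/mol; the four numbers rest on the structures optimised at B3LYP-D3(BJ)/def2-SVP; both reaction energies are defined alike: the difference between the separate, relaxed molecules of the two sides, with the left-hand side subtracted; what is compared throughout is the electronic reaction energy in the gas phase.

At B3LYP/def2-SVP the dimethoxymethyl member shows a reaction energy of -31.4 kcal/mol, the 4-methoxyphenyl member one of -30.3 kcal/mol; the two differ by 1.1 kcal/mol, with the dimethoxymethyl member the lower.

For the reaction energy at B3LYP-D3(BJ)/def2-SVP the calculation returns -28.3 kcal/mol for the dimethoxymethyl member and -27.8 kcal/mol for the 4-methoxyphenyl member: too close to call, the difference being 0.5 kcal/mol.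

Run the 4-methoxyphenyl member's reaction forwards and the dimethoxymethyl member's backwards, on paper: the energy of that exchange is the 4-methoxyphenyl member's reaction energy less the dimethoxymethyl member's.

From B3LYP/def2-SVP to B3LYP-D3(BJ)/def2-SVP, +3.1 kcal/mol is the shift of the dimethoxymethyl member's reaction energy and +2.5 kcal/mol that of the 4-methoxyphenyl member's; with its sign, the difference is +1.1 kcal/mol before and +0.5 kcal/mol after the change, 0.6 kcal/mol apart.

For 315 pairs from 253 reactions of the class, the median sizes are 4.3 kcal/mol for the shift of a reaction energy and 0.4 kcal/mol for the change of a difference; in eight pairs out of ten the change stays at 0.9 kcal/mol or less; a lower member can be named at B3LYP/def2-SVP in 237 pairs: at B3LYP-D3(BJ)/def2-SVP the same member is lower in 217, the other in none, and the call is too close in 20; that count includes this pair.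

Looking ahead to the next pair of this class, take the difference as it stands at B3LYP/def2-SVP and use that value at B3LYP-D3(BJ)/def2-SVP: eight pairs out of ten stay within 0.9 kcal/mol; the lower member stays the lower in 217 of 237 pairs that can be ranked; one reaction energy alone shifts by 4.3 kcal/mol in the median, at least double the 0.4 kcal/mol of a difference; whether either level is right in itself, these counts do not say.

This pair's own difference changes by 0.6 kcal/mol between the two settings, within the rule's 0.9 kcal/mol; at B3LYP/def2-SVP the lower reaction energy belongs to the dimethoxymethyl member; at B3LYP-D3(BJ)/def2-SVP the call is too close.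

How often such an estimate holds was counted on some computed cases of the class; for further cases it may hold less often.

With the geometries unchanged, a better level, ωB97M-V/def2-TZVP, gives reaction energies of -33.1 kcal/mol for the dimethoxymethyl member and -32.8 kcal/mol for the 4-methoxyphenyl member.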